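Which bonds have to be made and broken in this step: `C/[N+:7]([CH2-:5])=[CH:2]\C#N.C[C:8](C=O)=[CH2:4]>>C[N:7]1[CH2:5][CH2:4][C@@:8](C)(C=O)[C@H:2]1C#N`?

Two bonds have to be made, C2-C8 and C5-C4, and the double bond C8-C4 drops to a single bond. The step drawn here, read from left to right, is a 1,3-dipolar cycloaddition of an azomethine ylide to an alkene.

Take the left side of the drawing. The ylide `[CH2-:5]/[N+:7](C)=[CH:2]/C#N` has a nitrogen as its middle atom, N7, with a positive formal charge and a methyl group. N7 is double-bonded to C2, which holds one hydrogen and the cyano group, and single-bonded to C5, a methylene end with a negative formal charge. The alkene `[CH2:4]=[C:8](C)C=O` has a terminal methylene carbon, C4, double-bonded to C8, and C8 carries a methyl group and a formyl group.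

On the right side stands one molecule, `C[N:7]1[CH2:5][CH2:4][C@@:8](C)(C=O)[C@H:2]1C#N`. Its five-membered ring runs N7, C5, C4, C8, C2 and back to N7. No pair of bonded atoms comes apart on the way from left to right. In this molecule N7 and C5 carry no formal charge, and the link between N7 and C2 is a single bond. C8 has four carbon neighbours, and the drawing gives both C2 and C8 a defined configuration.

A reaction energy is the difference between the separate, relaxed molecules of the two sides; the two levels differ in how the energy is computed, not in the structures: the geometries are those of B3LYP-D3(BJ)/def2-SVP; the comparison is of electronic energies in the gas phase. This step's reaction energy is -51.0 kcal/mol at B3LYP-D3(BJ)/def2-SVP and -59.4 kcal/mol at ωB97M-V/def2-TZVP; that is a shift of -8.4 kcal/mol. In this class, with 449 steps counted, the median shift is -6.9 kcal/mol and eight of ten fall between -8.5 kcal/mol and -5.0 kcal/mol; this step, one of those counted, lies inside that span. On a further step of the class, the class's rule gives that step's reaction energy at ωB97M-V/def2-TZVP as the one at B3LYP-D3(BJ)/def2-SVP less 6.9 kcal/mol, usually to within 1.9 kcal/mol, as far as that span reaches from the median; that margin is on the change of level alone. For this step the rule yields -51.0 kcal/mol less 6.9 kcal/mol, that is -57.9 kcal/mol, against -59.4 kcal/mol at ωB97M-V/def2-TZVP; the two values lie 1.5 kcal/mol apart, inside the margin.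

How often such an estimate holds was counted on some computed cases of the class; for further cases it may hold less often.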